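`[H]/N=[CH:6]/[C:1](C)(C)[C:4](=O)[O:9]C`

Begin with the ring of atoms in which the bonds change: at the saddle point of this reaction it has four members, C1, C4, O9 and C6, and here is the reaction as drawn: `[H]/N=[CH:6]/[C:1](C)(C)[C:4](=O)[O:9]C>>C[C:1](C)=[C:4]=O.[H]/N=[CH:6]/[O:9]C`. The steps classed with this one are steps that start from one molecule, taken from two public data sets and computed anew; they share one pattern of bonds with it: a carbon-oxygen bond forms, a carbon-carbon bond breaks, a carbon-oxygen bond breaks and a carbon-carbon single bond becomes a double bond. Of a structure only the changing bonds, and which of them have an atom in common, decide on membership; 10 non-hydrogen atoms is the largest member's size. What do you have at the start? The reactant `[H]/N=[CH:6]/[C:1](C)(C)[C:4](=O)[O:9]C` is a methyl ester with an imine carbon on its neighbouring carbon. Look at each reacting atom in turn. C4 is the ester carbon: it bears the carbonyl oxygen and O9, and O9 bears the methyl group. C1 is a quaternary carbon: it bears two methyl groups, C4 and C6. C6 bears one hydrogen and a double bond to a nitrogen, and that nitrogen carries a hydrogen of its own. Which bonds change? C6-O9 forms. C1-C6 breaks, and C4-O9 breaks. C1-C4 rises to a double bond. And what do you get? You get two molecules. One is the ketene `C[C:1](C)=[C:4]=O`, where C1 now bears a double bond to C4, and C4 has lost O9. The other is `[H]/N=[CH:6]/[O:9]C`, where C6 now bears O9 in the place of C1.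
The two barriers told here count from the minimum at the reactant end of the path; in this class one molecule passes through the saddle point; all at B3LYP-D3(BJ)/def2-SVP in the gas phase, the geometries and harmonic frequencies too. No vibration is ever at rest; what all of them keep at absolute zero is the zero-point energy, and its change enters the barrier. The electronic barrier of this step, 79.4 kcal/mol, becomes 76.3 kcal/mol with zero-point energy: the correction amounts to -3.1 kcal/mol. 325 of this class's steps give a median correction of -3.1 kcal/mol; their middle four fifths span -4.3 kcal/mol to -2.0 kcal/mol; the step told here lies inside that range. An estimate for a further step of the class: its electronic barrier with 3.1 kcal/mol taken off, give or take 1.2 kcal/mol; at least four counted steps in five bear that out. Applied here the rule yields 76.3 kcal/mol, the calculation 76.3 kcal/mol; that leaves 0.0 kcal/mol, which is inside the margin.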